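In `CCC(=O)[C@@H:6]([CH:5]=[CH2:1])[O:7][C:4]#[N:2]>>CCC(=O)/[CH:6]=[CH:5]\[CH2:1][N:2]=[C:4]=[O:7]`, where N2-C1 has to be made and O7-C6 has to be broken, what are the two molecules and what sits at the reacting atoms?

As drawn, from left to right, this step is a [3,3]-sigmatropic rearrangement of an allylic cyanate or thiocyanate to an isocyanate or isothiocyanate.

The reactant is an allylic cyanate: O7 ties C6 to C4, and C4 is triply bonded to N2. C6 is a stereocentre and carries one hydrogen, O7, the vinyl group made up of C5 and C1, and the carbonyl carbon of an ethyl ketone. C1 is the methylene end of that vinyl group, and C5 carries one hydrogen. The product is an isocyanate whose nitrogen N2 sits on C1. N2-C4 drops to a double bond and C4-O7 rises to a double bond. C5-C1 drops to a single bond and C6-C5 rises to a double bond. That new double bond is drawn cis, with the ketone carbonyl on C6 and the methylene C1 on C5 on one side, and C6 is a stereocentre no longer. At the saddle point the reacting atoms form a ring of six atoms, and the carbonyl group on C6 is s-cis, its oxygen lying on the same side of its bond to C6 as the forming double bond C6-C5.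

All barriers rest on electronic energies from B3LYP-D3(BJ)/def2-SVP; the structures are the gas-phase ones throughout, and a solvent model is laid on them in single-point calculations; barriers are heights above the reactant at its lowest located minimum. This step has a barrier of 11.8 kcal/mol in a conductor-like polarizable continuum model of acetonitrile and one of 11.2 kcal/mol in the SMD (solvation model based on density) continuum model of acetonitrile; that makes a shift of -0.6 kcal/mol. Taking the 384 counted steps of the class together, the same change of model shifts the barrier by -0.7 kcal/mol in the median, and by -1.3 kcal/mol to -0.3 kcal/mol in eight of ten; this step is one of the counted; it lies within that span. Turning to a further step of this class, the barrier in the conductor-like model of acetonitrile less 0.7 kcal/mol serves as the estimate of the one in the SMD model of acetonitrile; the margin that goes with the estimate is 0.6 kcal/mol (so far does the span reach from its median); the margin speaks of the shift alone and leaves open whether either model is right; more than half of the median shift is margin here (0.6 kcal/mol of 0.7 kcal/mol): the direction carries to a further step, the size much less so. On the present step 11.8 kcal/mol less 0.7 kcal/mol comes out at 11.1 kcal/mol, while the SMD model of acetonitrile gives 11.2 kcal/mol; the gap, 0.1 kcal/mol, lies inside the margin; with nothing taken off the gap would be 0.6 kcal/mol.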